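What did the forecaster have in front of it? The two structures, the bonds that change, the boat shape of the saddle point, the method and the medium. It had no energy, no length and no bond order from the calculation. I start from the same place.

The reactant is `c1coc([C:3]([O:4][CH2:9][CH:5]=[CH2:7])=[CH2:2])n1`. I read it atom by atom. C3 carries the oxazole ring, a terminal methylene C2 through a double bond, and the ether oxygen O4. O4 is tied to C9, and C9 leads on to C5 and the terminal C7. The product is `c1coc([C:3](=[O:4])[CH2:2][CH2:7][CH:5]=[CH2:9])n1`. C2-C7 forms. O4-C9 breaks. C3-O4 rises to a double bond, and C9-C5 rises to a double bond. C2-C3 drops to a single bond, and C5-C7 drops to a single bond. The reacting atoms make a ring of six at the saddle point, in the boat form.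

Now the forecaster's reasoning. It reasoned that the boat should cost more than the chair arrangement of the same shift. The forecaster thought the oxazolyl group on C3 would take something off the barrier. It expected that same group to stretch both reacting bonds at the saddle point. From a chair value it assumed, it guessed the boat barrier by adding a penalty. The forecaster pictured such saddle points as roughly synchronous but shifted toward bond breaking. So it expected the breaking carbon-oxygen contact to be the shorter of the two distances, and it expected the forming carbon-carbon contact to be the longer. The forecaster reasoned that a new carbonyl group next to the heteroaromatic ring should release much free energy. From that release and the stretched geometry it guessed an early transition state.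

I take geometry before energy. I begin with the new bond, and the optimised saddle point has C2-C7 measuring 2.40 Å at the transition state. The forecast of 2.30 Å for C2-C7 came out 0.10 Å too short, which counts as a hit. Next I look at the ether bond, which the same structure shows as O4-C9 measuring 1.95 Å. On that distance, the forecast of 2.00 Å for O4-C9 came out 0.05 Å too long, which counts as a hit.

Then the height of the saddle point. I fix the convention once: barriers are counted from the reactant at its lowest located minimum; unless something else is named they are given in free energy (harmonic, 1 M), in the gas phase, at ωB97M-V/def2-TZVP//B3LYP-D3(BJ)/def2-SVP. The climb comes out as a barrier of 33.4 kcal/mol in free energy (harmonic, 1 M) above the reactant at its lowest located minimum at ωB97M-V/def2-TZVP//B3LYP-D3(BJ)/def2-SVP in the gas phase. As to that height, the blind forecast of 29.0 kcal/mol for the barrier in free energy (harmonic, 1 M) above the reactant at its lowest located minimum at ωB97M-V/def2-TZVP//B3LYP-D3(BJ)/def2-SVP in the gas phase came out 4.4 kcal/mol too low.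

Where on the way from reactant to product does this saddle point stand? I need a measure for that: bond orders are Wiberg bond orders in the IAO basis and charges are IAO charges, at B3LYP-D3(BJ)/def2-SVP. For the new bond, C2-C7 has made 30% of its change in bond order at the transition state. For the ether bond, O4-C9 has made 56% of its change in bond order. I also note that on average the two forming and breaking bonds stand at 43% of their change in bond order. The blind forecast that the transition state would be early does not hold: this is a central transition state.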